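The case discussed here is a regiochemical one, and the structures as drawn already frame it. One partner is the nitrile oxide `[O-][N+]#CBr`, labelled `Br[C:7]#[N+:6][O-:4]`. Bromine sits on C7, C7 is triply bonded to N6, N6 carries the formal positive charge, and the terminal O4 carries the formal negative charge. The other partner is the alkene `CC(=O)OCC=C(C)C`, labelled `CC(=O)OC[CH:8]=[C:5](C)C`. Its double bond joins C8 and C5. C5 bears two methyl groups, while C8 bears one hydrogen and a methylene arm that ends in the acetate ester.

The nitrile oxide has two ends that can bond, C7 and O4, and the alkene offers two carbons to receive them, so two orientations exist. The methyl-bearing carbon at carbon path is `Br[C:7]#[N+:6][O-:4].CC(=O)OC[CH:8]=[C:5](C)C>>CC(=O)OC[C@@H:8]1[O:4][N:6]=[C:7](Br)[C:5]1(C)C`: C7-C5 forms and O4-C8 forms. The methyl-bearing carbon at oxygen path is `Br[C:7]#[N+:6][O-:4].CC(=O)OC[CH:8]=[C:5](C)C>>CC(=O)OC[C@@H:8]1[C:7](Br)=[N:6][O:4][C:5]1(C)C`: C7-C8 forms and O4-C5 forms. In each case two bonds form, C5-C8 drops to a single bond and C7-N6 drops to a double bond. Both products hold a five-membered ring. In `CC(=O)OC[C@@H:8]1[O:4][N:6]=[C:7](Br)[C:5]1(C)C` the two methyl groups stand on C5, the ring carbon bonded to the bromine-bearing C7, and O4 is bonded to C8. In `CC(=O)OC[C@@H:8]1[C:7](Br)=[N:6][O:4][C:5]1(C)C` the two methyl groups stand on C5, the ring carbon bonded to O4, and C7 is bonded to C8.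

A forecaster saw these structures and none of the numbers. The forecaster reasoned that the bromine and the terminal oxygen would make the nitrile oxide strongly electrophilic at carbon. It reasoned that the filled orbital of the alkene would interact with the empty orbital of the dipole. The forecaster expected the larger coefficient of that filled orbital on C8. It argued that the two methyl groups would push electron density toward C8 and that partial positive character would build at C5. The forecaster inferred that C7 should prefer C8, while O4 should reach for C5. It thought that placing C7 at C5 would force the bromine against the two methyl groups. It judged that the bare oxygen end would tolerate C5 far better. The forecaster expected that the path with the methyl-bearing carbon at oxygen would have the lower barrier, and it guessed a definite size for the gap between the two barriers.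

Barriers are counted from the separated molecules; unless something else is named they are given in electronic energy, in the gas phase, at ωB97M-V/def2-TZVP//B3LYP-D3(BJ)/def2-SVP. On the ordering of the two paths, the blind forecast that the methyl-bearing carbon at oxygen path would have the lower barrier holds: the barrier in electronic energy above the separated molecules at ωB97M-V/def2-TZVP//B3LYP-D3(BJ)/def2-SVP in the gas phase on the methyl-bearing carbon at carbon path, 12.1 kcal/mol, is higher than that on the methyl-bearing carbon at oxygen path, 10.9 kcal/mol. The blind forecast of 3.0 kcal/mol for the gap by which the methyl-bearing carbon at oxygen path would lie below the other, both barriers taken in electronic energy above the separated molecules at ωB97M-V/def2-TZVP//B3LYP-D3(BJ)/def2-SVP in the gas phase, came out 1.8 kcal/mol too large, which counts as a hit.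

The saddle points themselves come next. At each transition state the reacting atoms form a ring of five atoms, and the two forming bonds are the ones to inspect. The bond orders are of Wiberg's kind, in the IAO basis, at B3LYP-D3(BJ)/def2-SVP. The optimised structure has lengths of 2.30 Å for C7-C5 and 2.38 Å for O4-C8 at the transition state of the methyl-bearing carbon at carbon path. C7-C5 stands at 25% of its change in bond order, and O4-C8 stands at 21% of its change in bond order. Turning to the other orientation, the computed saddle point has lengths of 2.31 Å for C7-C8 and 2.44 Å for O4-C5 at the transition state of the methyl-bearing carbon at oxygen path. C7-C8 stands at 25% of its change in bond order, and O4-C5 stands at 18% of its change in bond order. The transition state is early in both paths.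

Now the heights of the two saddle points can be set side by side. The methyl-bearing carbon at oxygen path is favoured over the methyl-bearing carbon at carbon path, of the paths computed, and the barrier in electronic energy above the separated molecules at ωB97M-V/def2-TZVP//B3LYP-D3(BJ)/def2-SVP in the gas phase of the methyl-bearing carbon at carbon path lies 1.2 kcal/mol above that of the methyl-bearing carbon at oxygen path.

The two ring products can be compared in the same way. For these, the reaction energy in electronic energy between the separate, relaxed molecules of the two sides at ωB97M-V/def2-TZVP//B3LYP-D3(BJ)/def2-SVP in the gas phase on the methyl-bearing carbon at oxygen path, -60.5 kcal/mol, is lower than that on the methyl-bearing carbon at carbon path, -58.3 kcal/mol.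

One further comparison keeps the same saddle points and changes the method behind the energies. The barrier in electronic energy above the separated molecules at B3LYP-D3(BJ)/def2-SVP in the gas phase on the methyl-bearing carbon at oxygen path, 5.7 kcal/mol, and that on the methyl-bearing carbon at carbon path, 6.5 kcal/mol, are about the same.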